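`[CH:8]#[N+:7][CH2-:6].COc1cccc(C[C:9]#[CH:5])c1`

Two bonds have to be made in this reaction, C8-C9 and C6-C5, and the drawing marks none for breaking outright. You can read all of this off the reaction as drawn: `[CH:8]#[N+:7][CH2-:6].COc1cccc(C[C:9]#[CH:5])c1>>COc1cccc(C[C:9]2=[CH:5][CH2:6][N:7]=[CH:8]2)c1`. The step drawn here, read from left to right, is a 1,3-dipolar cycloaddition of a nitrile ylide to an alkyne.

Take the left-hand side first. In the smaller partner you see three heavy atoms in a row: C8, N7 and C6. C8 carries one hydrogen and is joined to N7 by a triple bond. N7 bears the formal positive charge, and C6 is a methylene end with the formal negative charge. In the other partner the triple bond lies between C9 and C5. C5 carries a hydrogen, and C9 carries the methylene group that links it to a benzene ring with a methoxy group.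

Now cross the arrow. The two ends of the chain each find a partner: C8 bonds to C9, and C6 bonds to C5. Count the atoms of the new ring on the right and you get a five-membered ring. Going round it, you meet C9, C5, C6, N7 and C8. C9-C5, a triple bond on the left, is drawn as a double bond on the right, and so is C8-N7. C5 keeps its hydrogen, and so does C8. C6 is now a ring methylene group between C5 and N7. The benzene ring and its methoxy group are drawn alike on both sides.

Before we walk the path, let us fix the conventions. The setting, unless another is named: electronic energy, B3LYP-D3(BJ)/def2-SVP, the gas phase, with a barrier measured from the complex of the two partners. By bond order is meant the Wiberg bond order in the IAO basis, by charge the IAO charge.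

Now start from the reactant end. Where does the transition state lie? The transition state is reached at 26% of the stretch of the path in which the bonds change. Keep your eye there on the atom pairs C8 and C9, and C6 and C5. Once 26% of the stretch of the path in which the bonds change lies behind, the electronic energy at B3LYP-D3(BJ)/def2-SVP in the gas phase has come to 12.7 kcal/mol above the complex of the two partners; C8-C9 measures 2.43 Å (bond order 0.21), C6-C5 measures 2.47 Å (0.22). How high is the barrier, then? The climb comes out as a barrier of 12.7 kcal/mol above the complex of the two partners, in electronic energy at B3LYP-D3(BJ)/def2-SVP in the gas phase. Beside it stands a barrier of 13.4 kcal/mol above the complex of the two partners, in electronic energy at ωB97M-V/def2-TZVP//B3LYP-D3(BJ)/def2-SVP in the gas phase.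

Which of the two new bonds has come further at that point? At the transition state, C6-C5 and C8-C9 are about equally far along. And where does that place the transition state between the two ends? Judged by how far the bond changes have come at the transition state, 20% on average (under 40% early, over 60% late), the transition state is early; the per cent of the stretch says where it lies on the way, which is another measure.

Do C8-C9 and C6-C5 change together or one after the other? Along the path C6-C5 and C8-C9 change together. Bond by bond, C8-C9 reaches half of its change at 51% of the stretch of the path in which the bonds change, and C6-C5 reaches half of its change at 47% of that stretch. The path runs in one stage.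

Now look again at C8-C9 and C6-C5, and at the energy that goes with them. Once 76% of the stretch of the path in which the bonds change lies behind, the electronic energy at B3LYP-D3(BJ)/def2-SVP in the gas phase has come to 38.1 kcal/mol below the complex of the two partners; C8-C9 measures 1.83 Å (bond order 0.85), C6-C5 measures 1.90 Å (0.85). At 76% of that stretch the path is not yet at its end: the energy there lies 47.8 kcal/mol above the minimum at the product end of the path. The calculation gives a -85.9 kcal/mol reaction energy between the minima at the two ends of the path, in electronic energy at B3LYP-D3(BJ)/def2-SVP in the gas phase.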